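I have this step, `[H]/[N:1]=[CH:4]/CN[CH:9]([OH:5])[CH:6]=C>>C=[CH:6][CH:4](CN[CH:9]=[O:5])[NH2:1]`: what happens in it, and how high is its barrier?

Start with the bonds that have to be made and broken. C4-C6 and N1-H5 have to form, while C9-C6 and O5-H5 have to break. Steps of two public data sets, computed anew, with the same pattern of forming, breaking and order-changing bonds between the same elements make up its class.

Now look at the reactant, which is an open chain with no ring as drawn and no formal charge. One end of the chain is an imine: N1 carries one hydrogen and a double bond to C4, and C4 carries one hydrogen and a methylene group. That methylene group is bonded to an amine nitrogen, which bears one hydrogen and is bonded to C9. C9 carries four groups: the amine nitrogen, a hydrogen, a hydroxyl group made up of O5 and H5, and a vinyl group attached through C6. The stretch of chain between C4 and C9 therefore holds two atoms, the methylene carbon and the amine nitrogen.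

In this step the vinyl group passes from C9 to C4, and H5 passes from O5 to N1. At the saddle point the reacting atoms form a ring of six atoms: N1, C4, C6, C9, O5 and H5. C9-O5 rises to a double bond, and C9 is now the carbon of a formamide group. C4-N1 drops to a single bond, and N1 is now an amino group with two hydrogens on C4, which also bears the vinyl group.

Barriers from the minimum at the reactant end of the path, in electronic energy, in the gas phase, on geometries optimised at B3LYP-D3(BJ)/def2-SVP. From M06-2X/def2-TZVP to ωB97M-V/def2-TZVP this step's barrier goes from 49.5 kcal/mol to 49.2 kcal/mol: by -0.3 kcal/mol. Of its class 31 steps are computed alike: for them that move has a median of -0.4 kcal/mol, and eight of ten lie between -1.3 kcal/mol and +0.8 kcal/mol: this step lies inside that span. A small median move, -0.4 kcal/mol: what counts on a next step of this class computed alike is the allowance, 1.2 kcal/mol around the barrier at M06-2X/def2-TZVP with the median added: it held in eight of ten or more of these steps. This step's own sum, 49.1 kcal/mol, misses its barrier at ωB97M-V/def2-TZVP by 0.1 kcal/mol: within the allowance; without the median added the miss is 0.3 kcal/mol; this step is one of the 31 steps counted.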